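Which bonds have to be made and broken in the step `Brc1ccc(C[CH:7]=[O+:1][BH3-:9])cc1>>Brc1ccc(C[CH2:7][O:1][BH2:9])cc1`, and what stands at the reacting atoms on each side?

The bond H9-C7 has to be made and the bond B9-H9 has to be broken. As drawn, from left to right, this step is a hydride shift from boron to carbon in the Lewis adduct of a borane and a carbonyl compound.

On the left stands one molecule, the adduct. Its carbonyl carbon C7 carries one hydrogen, a double bond to O1 and a methylene group, and that methylene group joins C7 to a benzene ring with a bromine atom in the para position. O1 carries a formal positive charge and a single bond to B9, which gives O1 three bonds in all. B9 carries a formal negative charge and three hydrogens, H9 among them, which gives B9 four bonds in all.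

On the right stands again one molecule, an alkoxyborane with no formal charges. C7 there carries the former H9, the hydrogen it already had, the methylene group and O1, four single bonds in all, and C7-O1 drops to a single bond. O1 stands between C7 and B9 with two single bonds. B9 carries two hydrogens and O1, three bonds in all.

A reaction energy is the difference between the reactant and the product, each at its lowest located minimum; both levels are run on one set of geometries, from B3LYP-D3(BJ)/def2-SVP; the comparison is of electronic energies in the gas phase. From B3LYP-D3(BJ)/def2-SVP to B3LYP-D3(BJ)/def2-TZVP this step's reaction energy goes from -39.8 kcal/mol to -38.6 kcal/mol: the reaction energy shifts by +1.2 kcal/mol. Over 253 counted steps of this class, the shift has a median of +1.1 kcal/mol, eight of ten from +0.3 kcal/mol to +1.5 kcal/mol; this step, one of those counted, lies inside that span. As to a further step of the class, the class's rule gives its reaction energy at B3LYP-D3(BJ)/def2-TZVP as the one at B3LYP-D3(BJ)/def2-SVP plus 1.1 kcal/mol; the margin is 0.8 kcal/mol, as far as that span reaches from the median; such a margin covers the move from one level to the other and says nothing of the error left at the second. This step by the rule: -39.8 kcal/mol plus 1.1 kcal/mol comes to -38.7 kcal/mol, where B3LYP-D3(BJ)/def2-TZVP gives -38.6 kcal/mol; the difference, 0.1 kcal/mol, is inside the margin.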